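For `C[C:7](=[S:1])[O:2][c:9]1ccccc1C1CC1>>C[C:7]([S:1][c:9]1ccccc1C1CC1)=[O:2]`, how high is the barrier at each level of theory, and how far does each level move it from the level of the geometry?

C9-S1 forms and C9-O2 breaks. O2-C7 rises to a double bond, and C7-S1 drops to a single bond. As drawn, from left to right, this step is a 1,3 shift of an aryl group from oxygen to sulfur in O-aryl thiono compounds. C7 carries a methyl group and stays bonded to both O2 and S1 on each side of the arrow. C9 is a carbon of the benzene ring, and the neighbouring ring carbon bears a cyclopropyl group; that three-membered ring stands unchanged on both sides of the arrow.

The saddle point of this shift and the minima on both sides were optimised at B3LYP-D3(BJ)/def2-SVP in the gas phase. Every other level in this answer is a single point on those geometries. Three questions are open. What does going to each other level do to the barrier? How high is the barrier at each level? What is the reaction energy at each level?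

Unless something else is named, an energy here is an electronic energy at B3LYP-D3(BJ)/def2-SVP in the gas phase and a barrier is counted from the reactant at its lowest located minimum. The shifts come now, each counted from the level of the geometry, one functional after another. Two single points open the series. Going from B3LYP-D3(BJ)/def2-SVP to B3LYP/6-31G(d)//B3LYP-D3(BJ)/def2-SVP, in electronic energy in the gas phase, moves the barrier, counted from the reactant at its lowest located minimum, by 0.2 kcal/mol: the two values count as about the same. Going from B3LYP-D3(BJ)/def2-SVP to B3LYP/def2-SVP//B3LYP-D3(BJ)/def2-SVP, in electronic energy in the gas phase, moves the barrier, counted from the reactant at its lowest located minimum, by 0.5 kcal/mol: the two values count as about the same. A second functional comes next, with two basis sets. Going from B3LYP-D3(BJ)/def2-SVP to M06-2X/6-311+G(d,p)//B3LYP-D3(BJ)/def2-SVP, in electronic energy in the gas phase, raises the barrier, counted from the reactant at its lowest located minimum, by 4.1 kcal/mol. Going from B3LYP-D3(BJ)/def2-SVP to M06-2X/def2-TZVP//B3LYP-D3(BJ)/def2-SVP, in electronic energy in the gas phase, raises the barrier, counted from the reactant at its lowest located minimum, by 4.9 kcal/mol. A third functional ends the series, with one basis set. Going from B3LYP-D3(BJ)/def2-SVP to ωB97X-D/def2-SVP//B3LYP-D3(BJ)/def2-SVP, in electronic energy in the gas phase, raises the barrier, counted from the reactant at its lowest located minimum, by 4.5 kcal/mol.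

Now the barriers themselves, in the same order, with the level of the geometry at the head. The reactant faces a barrier of 41.8 kcal/mol above the reactant at its lowest located minimum, in electronic energy at B3LYP-D3(BJ)/def2-SVP in the gas phase. The calculation then gives a barrier of 41.6 kcal/mol above the reactant at its lowest located minimum, in electronic energy at B3LYP/6-31G(d)//B3LYP-D3(BJ)/def2-SVP in the gas phase. Next stands a barrier of 42.3 kcal/mol above the reactant at its lowest located minimum, in electronic energy at B3LYP/def2-SVP//B3LYP-D3(BJ)/def2-SVP in the gas phase. The second functional brings a barrier of 45.9 kcal/mol above the reactant at its lowest located minimum, in electronic energy at M06-2X/6-311+G(d,p)//B3LYP-D3(BJ)/def2-SVP in the gas phase. Its other basis set brings a barrier of 46.7 kcal/mol above the reactant at its lowest located minimum, in electronic energy at M06-2X/def2-TZVP//B3LYP-D3(BJ)/def2-SVP in the gas phase. The series ends with a barrier of 46.3 kcal/mol above the reactant at its lowest located minimum, in electronic energy at ωB97X-D/def2-SVP//B3LYP-D3(BJ)/def2-SVP in the gas phase.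

The reaction energies remain, again in that order of levels. The step from `CC(=S)Oc1ccccc1C1CC1` to `CC(=O)Sc1ccccc1C1CC1` shows a -10.5 kcal/mol reaction energy between the reactant and the product, each at its lowest located minimum, in electronic energy at B3LYP-D3(BJ)/def2-SVP in the gas phase. The two opening single points give a -9.1 kcal/mol reaction energy between the reactant and the product, each at its lowest located minimum, in electronic energy at B3LYP/6-31G(d)//B3LYP-D3(BJ)/def2-SVP in the gas phase, and then a -9.8 kcal/mol reaction energy between the reactant and the product, each at its lowest located minimum, in electronic energy at B3LYP/def2-SVP//B3LYP-D3(BJ)/def2-SVP in the gas phase. The second functional shows a -10.3 kcal/mol reaction energy between the reactant and the product, each at its lowest located minimum, in electronic energy at M06-2X/6-311+G(d,p)//B3LYP-D3(BJ)/def2-SVP in the gas phase, and then a -10.2 kcal/mol reaction energy between the reactant and the product, each at its lowest located minimum, in electronic energy at M06-2X/def2-TZVP//B3LYP-D3(BJ)/def2-SVP in the gas phase. The third functional closes the series with a -9.7 kcal/mol reaction energy between the reactant and the product, each at its lowest located minimum, in electronic energy at ωB97X-D/def2-SVP//B3LYP-D3(BJ)/def2-SVP in the gas phase.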